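Student: How high is the climb in this step, and where on the way does its transition state lie? `C[n:6]1[n:9][n:1][c:3](-c2ccccc2F)[n:8]1>>C[N-:6][N+:8]#[C:3]c1ccccc1F.[N:9]#[N:1]`

Tutor: Let us begin with what the drawing shows. The five-membered ring holds N6, N9, N1, C3 and N8. A methyl group sits on N6. A fluorophenyl group sits on C3, with its fluorine on the ring carbon next to the point of attachment. N8 stands between C3 and N6, and N1 stands between N9 and C3.

The step drawn here, read from left to right, is a loss of dinitrogen from a 2,5-disubstituted tetrazole to a nitrile imine.

As drawn, two ring bonds are lost: C3-N1 breaks and N6-N9 breaks. N9 and N1 leave as `N#N`. The other fragment is `C[N-:6][N+:8]#[C:3]c1ccccc1F`, with a triple bond between N8 and C3. N6 keeps its methyl group and carries the negative formal charge, while N8 carries the positive one.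

From the structures alone, a forecaster expected the step to cost energy overall. The forecaster reasoned that forming dinitrogen would pay for the lost ring, but that the nitrile imine would be a reactive, high-energy species. It reasoned that the transition state should be late, lying toward the product side. The forecaster guessed a figure for the barrier on the same grounds. The forecaster argued that N6-N9 should be the weaker bond of the two. Stretching it should start the triple bond of dinitrogen while the carbon end would still cling on. N6-N9 should therefore change first, and C3-N1 would come only past the transition state. The forecaster expected a path with two stages under a single barrier.

Now for the calculation. Two conventions come first: unless something else is named, an energy here is an electronic energy at B3LYP-D3(BJ)/def2-SVP in the gas phase, and a barrier is counted from the minimum at the reactant end of the path. The charges are IAO charges and the bond orders are of Wiberg's kind, in the IAO basis.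

Look at C3-N1 and N6-N9: 49% into the stretch of the path in which the bonds change, the electronic energy at B3LYP-D3(BJ)/def2-SVP in the gas phase stands at 42.3 kcal/mol above the minimum at the reactant end of the path; C3-N1 is 1.73 Å long (bond order 0.64), N6-N9 is 2.09 Å long (0.41).

Where does the transition state lie? The transition state comes at 54% of the stretch of the path in which the bonds change. The blind forecast that the transition state would be late holds: the two breaking bonds have made 68% of their change in bond order at the transition state, on average: by that measure (under 40% early, over 60% late) it is late; where it lies on the way, in per cent of the stretch, is another measure.

How high does it stand? The calculation gives a 50.8 kcal/mol barrier in electronic energy above the minimum at the reactant end of the path at ωB97M-V/def2-TZVP//B3LYP-D3(BJ)/def2-SVP in the gas phase. The path's own profile has a 43.0 kcal/mol barrier in electronic energy above the minimum at the reactant end of the path at B3LYP-D3(BJ)/def2-SVP in the gas phase. The blind forecast of 43.0 kcal/mol for the barrier in electronic energy above the minimum at the reactant end of the path at B3LYP-D3(BJ)/def2-SVP in the gas phase came out exactly right, which counts as a hit.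

Do the bonds change in one sweep or in two? The blind forecast that the path would run in two stages does not hold: along the path the bonds change in one stage. N6-N9 reaches half of its change at 31% of the stretch of the path in which the bonds change. C3-N1 reaches half of its change at 48% of that stretch. That is before the transition state, so the guess that C3-N1 would come only past it does not hold. On the sequence, the blind forecast that N6-N9 would change before C3-N1 along the path has the numbers leaning its way: they put N6-N9 ahead, though not by enough on every measure for a firm call.

Look once more at C3-N1 and N6-N9: 97% into the stretch of the path in which the bonds change, the electronic energy at B3LYP-D3(BJ)/def2-SVP in the gas phase stands at 30.7 kcal/mol above the minimum at the reactant end of the path; C3-N1 is 2.40 Å long (bond order 0.09), N6-N9 is 2.54 Å long (0.08).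

The point at 97% of that stretch is not the path's end: its energy stands 7.7 kcal/mol above the minimum at the product end of the path. The step has a reaction energy of 23.0 kcal/mol in electronic energy between the minima at the two ends of the path at B3LYP-D3(BJ)/def2-SVP in the gas phase.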